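The bonds to make and break carry their atom labels in the step as drawn, `CO[CH2:3][CH2:6][O:8][CH:1]=[O:2]>>CO[CH:3]=[CH2:6].[O:8]=[CH:1][OH:2]`. The step drawn here, read from left to right, is an ester pyrolysis (syn elimination of an acid from a carboxylic or carbonic ester).

The left side is one molecule, `CO[CH2:3][CH2:6][O:8][CH:1]=[O:2]`, a formate ester with a methoxyethyl chain on its ester oxygen. Reading along the chain, a methyl group is bonded to an ether oxygen, and that oxygen is bonded to C3. C3 is bonded to C6, C6 to the ester oxygen O8, and O8 to the formyl carbon C1. C1 carries the carbonyl oxygen O2 and one hydrogen of its own. C3 and C6 each carry two hydrogens, and one of those on C3 is named H3.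

Two bonds have to break: H3-C3, which takes that hydrogen off the carbon bearing the methoxy group, and C6-O8, which parts the chain from the formyl group. One new bond forms: H3-O2, which puts the hydrogen on the carbonyl oxygen. Three further bonds change order. C3-C6 rises to a double bond. O8-C1 rises to a double bond. C1-O2 drops to a single bond. At the saddle point the reacting atoms H3, O2, C1, O8, C6 and C3 form a ring of six atoms.

Two molecules leave the step: methyl vinyl ether, `[CH2:6]=[CH:3]OC`, with the methoxy group on its new double bond at C3, and formic acid, `[O:8]=[CH:1][OH:2]`, where O2 now bears the former H3 and O8 is the carbonyl oxygen.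

Gas phase, electronic energies, barriers from the reactant at its lowest located minimum; the geometries come from B3LYP-D3(BJ)/def2-SVP. 51.2 kcal/mol at B3LYP-D3(BJ)/def2-SVP, 54.7 kcal/mol at ωB97M-V/def2-TZVP: this step's barrier moves by +3.5 kcal/mol between the two. Over 95 steps of the class, computed alike, that change has a median of +4.6 kcal/mol; its middle eight tenths run from +3.4 kcal/mol to +6.2 kcal/mol: this step lies inside that span. A next step of this class computed alike: its barrier at B3LYP-D3(BJ)/def2-SVP plus the class's median, give or take 1.6 kcal/mol, is what to expect at ωB97M-V/def2-TZVP: it held in eight of ten or more of these steps. For this step too the sum came within the allowance: 55.8 kcal/mol, 1.1 kcal/mol from its barrier at ωB97M-V/def2-TZVP; taken as it is, the barrier at B3LYP-D3(BJ)/def2-SVP misses that at ωB97M-V/def2-TZVP by 3.5 kcal/mol; this step is itself among the 95 steps counted.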